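Begin with me at the reactant end of the path, where every bond stands as drawn on the left of this scheme: `COc1ccc([C:6]#[N+:1][N-:4][C:2](OC)=[CH2:7])cc1>>COc1ccc([C:6]2=[N:1][N:4]=[C:2](OC)[CH2:7]2)cc1`. Read the left side atom by atom. You start at the benzene ring with its methoxy group, and that ring is attached to C6. C6 is joined to N1 by a triple bond, and N1 carries a formal positive charge. N1 is bonded to N4, which carries a formal negative charge. N4 is bonded to C2. C2 holds a second methoxy group and a double bond to C7, a methylene end. So you have a chain of five atoms: C6, N1, N4, C2, C7.

Now read the right side. C6 and C7 are bonded, and the chain has closed to a five-membered ring. C6-C7 is the one new bond. C2-C7 drops to a single bond, N4-C2 rises to a double bond, and C6-N1 stands as a double bond where the left side has a triple bond. The formal charges are gone from the drawing. The step drawn here, read from left to right, is a 1,5-electrocyclisation of an N-vinyl nitrile imine.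

Keep your eye on the two ends of the chain. Bond orders are Wiberg bond orders in the IAO basis. The setting, unless another is named: electronic energy, B3LYP-D3(BJ)/def2-SVP, the gas phase, with a barrier measured from the minimum at the reactant end of the path. Look at C6-C7 now: 3% of the way along the stretch of the path in which the bonds change, the electronic energy at B3LYP-D3(BJ)/def2-SVP in the gas phase lies 10.0 kcal/mol above the minimum at the reactant end of the path; C6-C7 measures 2.73 Å (bond order 0.13).

Where does the transition state lie? The transition state comes at 26% of the stretch of the path in which the bonds change. How high is the climb? It comes out as a barrier that comes to 12.3 kcal/mol above the minimum at the reactant end of the path, in electronic energy at B3LYP-D3(BJ)/def2-SVP in the gas phase. Beside that stands a barrier that comes to 10.1 kcal/mol above the minimum at the reactant end of the path, in electronic energy at ωB97M-V/def2-TZVP//B3LYP-D3(BJ)/def2-SVP in the gas phase. And is this transition state early or late? At the transition state the forming bond stands at 23% of its change in bond order; under 40% counts as early and over 60% as late, so it is early; the per cent of the stretch measures something else, the place on the way. The path runs in one stage.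

Where on the stretch is C6-C7 midway through its change? C6-C7 has made half of its change by 48% of the stretch of the path in which the bonds change. And what do you find at C6-C7 further along? 74% of the way along the stretch of the path in which the bonds change, the electronic energy at B3LYP-D3(BJ)/def2-SVP in the gas phase lies 8.2 kcal/mol below the minimum at the reactant end of the path; C6-C7 measures 1.93 Å (bond order 0.81). At 74% of that stretch the path is not yet at its end: the energy there lies 37.5 kcal/mol above the minimum at the product end of the path. Overall, the calculation gives a -45.7 kcal/mol reaction energy between the minima at the two ends of the path, in electronic energy at B3LYP-D3(BJ)/def2-SVP in the gas phase. B3LYP-D3(BJ)/def2-SVP puts this step's reaction energy too high: on the same geometries ωB97M-V/def2-TZVP gives -56.1 kcal/mol.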